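Which groups sit on the reacting atoms? The ylide is the same in all four members: `C/[N+:1]([CH2-:3])=[CH:6]/C`. Its nitrogen N1 carries a methyl group, its end carbon C3 is a bare methylene, and its other end carbon C6 carries a methyl group and one hydrogen. On the alkyne side, as in `CC(C)[C:4]#[C:8]C`, C8 carries a methyl group throughout and C4 carries the group that varies. C4 is also an atom that takes up a new bond.

What must happen to these atoms? The isopropyl member gives the change as drawn: `C/[N+:1]([CH2-:3])=[CH:6]/C.CC(C)[C:4]#[C:8]C>>CC(C)[C:4]1=[C:8](C)[C@H:6](C)[N:1](C)[CH2:3]1`. Two bonds form, C6-C8 and C3-C4, and at the transition state the reacting atoms form a ring of five atoms. C6-N1, drawn double in the ylide, drops to a single bond, and the triple bond C8-C4 ends as a ring double bond. The same change runs through all four members.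

How do the members differ, then? Two of them put an alkyl group on C4. In `C[C:8]#[C:4]C(C)C` the isopropyl group binds through a carbon that carries two methyl groups, and in `C[C:8]#[C:4]CCC` the propyl group is an unbranched chain of three carbons. The other two put a five-membered ring with one oxygen on C4. In `CC#Cc1ccoc1` the 3-furyl ring binds through a carbon with one carbon between it and the oxygen, and in `CC#Cc1ccco1` the 2-furyl ring binds through the carbon next to the oxygen.

What should this do to the barrier? The forecaster reasoned that the barrier would depend mainly on how well the alkyne could accept electron density. It expected a furyl ring on C4 to extend conjugation across the triple bond and lower the accepting orbital. Alkyl groups should do the opposite and push electron density into the triple bond. Both furyl members should therefore lie below both alkyl members. The forecaster argued that attachment through the ring carbon next to the oxygen would conjugate more strongly, so the 2-furyl member should come lowest and the 3-furyl member next. Propyl and isopropyl were thought to be nearly alike electronically, so the forecaster reasoned that the shape of the group would decide between them. The two methyl groups of isopropyl should get in the way of the ylide at C4, while the propyl chain could turn away. The forecaster judged that propyl would lie below isopropyl and that isopropyl would be highest of all.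

How high are the barriers? The level is ωB97M-V/def2-TZVP//B3LYP-D3(BJ)/def2-SVP in the gas phase, the energies are given in electronic energy and a barrier is counted from the separated molecules, unless something else is named. The blind forecast that the barriers would rise in the order the 2-furyl member, the 3-furyl member, the propyl member and the isopropyl member holds as far as the calculation tells them apart: in rising order of the barrier in electronic energy above the separated molecules at ωB97M-V/def2-TZVP//B3LYP-D3(BJ)/def2-SVP in the gas phase: the 2-furyl member, 1.7 kcal/mol; the 3-furyl member, 4.2 kcal/mol, and the isopropyl member, 4.5 kcal/mol, and the propyl member, 4.8 kcal/mol, about the same. The barriers span a range of 3.1 kcal/mol between the lowest and the highest value of the barrier in electronic energy above the separated molecules at ωB97M-V/def2-TZVP//B3LYP-D3(BJ)/def2-SVP in the gas phase in the series.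

Does anything else change from member to member along with the barrier? Begin with the energy of the whole reaction, from ylide and alkyne to the finished ring. In rising order of the reaction energy in electronic energy between the separate, relaxed molecules of the two sides at ωB97M-V/def2-TZVP//B3LYP-D3(BJ)/def2-SVP in the gas phase: the 2-furyl member, -86.3 kcal/mol; the 3-furyl member, -83.8 kcal/mol, and the propyl member, -83.5 kcal/mol, and the isopropyl member, -83.1 kcal/mol, about the same.

Next come the new bonds themselves. By bond order is meant the Wiberg bond order in the IAO basis, at B3LYP-D3(BJ)/def2-SVP. How far have they come at the transition state? The transition state is early in all four members.

What do the two forming distances look like member by member? In rising order of the length of C6-C8 at the transition state: the 3-furyl member, 2.40 Å; the isopropyl member, 2.47 Å, and the propyl member, 2.47 Å, and the 2-furyl member, 2.50 Å, about the same. In rising order of the length of C3-C4 at the transition state: the propyl member, 2.46 Å, and the isopropyl member, 2.47 Å, about the same; the 3-furyl member, 2.54 Å, and the 2-furyl member, 2.57 Å, about the same.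

Are the two bonds equally far along within each member? Take the isopropyl group on C4. C6-C8 has covered 21% of the way to its product bond order at the transition state of the isopropyl member, and C3-C4 has covered 22% of the way to its product bond order. With that, C3-C4 and C6-C8 are about equally far along at the transition state of the isopropyl member.

The propyl chain on C4 comes next. C6-C8 has covered 21% of the way to its product bond order at the transition state of the propyl member, and C3-C4 has covered 22% of the way to its product bond order. Here too, at the transition state of the propyl member, C3-C4 and C6-C8 are about equally far along.

The two furyl rings remain, starting with the one whose oxygen stands next to the carbon bound to C4. C6-C8 has covered 19% of the way to its product bond order at the transition state of the 2-furyl member, and C3-C4 has covered 17% of the way to its product bond order. For this ring, at the transition state of the 2-furyl member, C6-C8 and C3-C4 are about equally far along.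

The 3-furyl ring is the other one. C6-C8 has covered 23% of the way to its product bond order at the transition state of the 3-furyl member, and C3-C4 has covered 19% of the way to its product bond order. The distances in the optimised structure complete the account: C6-C8 at the transition state of the 3-furyl member, 2.40 Å, is shorter than C3-C4, 2.54 Å.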